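Notes to self on one cycloaddition. The forecaster saw the drawn structures, the list of bonds that change, and the level and medium asked for. It saw no number of the calculation. The whole reaction is `C[N+:8](=[CH2:7])[CH2-:2].C[C:9]#[C:6]Br>>C[N:8]1[CH2:7][C:9](C)=[C:6](Br)[CH2:2]1`. For naming, partner A is `[CH2:7]=[N+:8]([CH2-:2])C`, which bears C2, C7 and N8, and partner B is `C[C:9]#[C:6]Br`, which bears C6 and C9. Reading the drawing: C7-C9 forms and C2-C6 forms, and the product `C[C:9]1=[C:6](Br)[CH2:2][N:8](C)[CH2:7]1` is a five-membered ring that holds the nitrogen. C6 carries the bromine and C9 carries a methyl group. C2 and C7 are both methylene ends on N8, which carries its own methyl group.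

The forecaster reasoned that the ylide partner is very reactive and that the reaction should release a lot of energy. It reasoned that an alkyne has to bend its substituents and that the bromine would help only mildly. Out of these two sides the forecaster concluded that there would be a clearly positive barrier. On the geometry, the forecaster thought that bromine makes C6 the electrophilic end, so C2-C6 was expected to be the shorter of the two forming contacts. The forecaster argued that the methyl group on C9 donates and gets in the way, so C7-C9 should be somewhat longer. Since the reaction should release much energy, the forecaster expected an early transition state.

Now the calculation, geometry before energies. At the saddle point the reacting atoms make a ring of five atoms, and the path runs in one stage. The optimised structure has C7-C9 measuring 2.70 Å at the transition state. The forecast of 2.40 Å for C7-C9 came out 0.30 Å too short. The other contact comes out as C2-C6 measuring 2.59 Å. For this bond, the forecast of 2.25 Å for C2-C6 came out 0.34 Å too short. For reference, the finished ring shows C7-C9 measuring 1.51 Å at the product end of the path and C2-C6 measuring 1.50 Å.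

Next question: how far have the bonds changed? A convention to keep in mind: the bond orders are of Wiberg's kind, in the IAO basis and the charges are IAO charges, at B3LYP-D3(BJ)/def2-SVP. By that count, on average the two forming bonds stand at 14% of their change in bond order at the transition state. On the place of the saddle point along the path: the blind forecast that the transition state would be early holds: the transition state is early.

Charge flow and orbitals, for my own bookkeeping. Between the frontier orbitals, the gap from the HOMO of partner A to the LUMO of partner B at B3LYP-D3(BJ)/def2-SVP, 4.5 eV, is smaller than the gap from the HOMO of partner B to the LUMO of partner A at B3LYP-D3(BJ)/def2-SVP, 6.9 eV. In the computed charges, partner A has given up 0.14 e of charge at the transition state.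

Then the energies, and the convention comes with them: unless something else is named, an energy here is an electronic energy at PBE0-D3(BJ)/def2-TZVP on geometries from B3LYP-D3(BJ)/def2-SVP in the gas phase, and a barrier is counted from the separated molecules. The split of the barrier has two costs, and the electronic distortion energy of partner B at B3LYP-D3(BJ)/def2-SVP in the gas phase, 6.5 kcal/mol, is larger than that of partner A, 2.1 kcal/mol. Against them stands an electronic interaction energy of -10.5 kcal/mol between the two distorted partners at the transition state at B3LYP-D3(BJ)/def2-SVP in the gas phase. The overall change from reactants to ring is a reaction energy in electronic energy between the separate, relaxed molecules of the two sides at PBE0-D3(BJ)/def2-TZVP//B3LYP-D3(BJ)/def2-SVP in the gas phase that comes to -95.7 kcal/mol. How high is the barrier itself? Across the functionals tried, with the saddle point and the minima on both sides kept as optimised at B3LYP-D3(BJ)/def2-SVP, the barrier in electronic energy above the separated molecules in the gas phase comes to -1.8 kcal/mol at B3LYP-D3(BJ)/def2-SVP, 3.5 kcal/mol at B3LYP/6-31G(d), 1.0 kcal/mol at M06-2X/def2-TZVP, 0.0 kcal/mol at ωB97X-D/def2-SVP and -0.3 kcal/mol at PBE0-D3(BJ)/def2-TZVP. The blind forecast of 11.0 kcal/mol for the barrier in electronic energy above the separated molecules at PBE0-D3(BJ)/def2-TZVP//B3LYP-D3(BJ)/def2-SVP in the gas phase came out 11.3 kcal/mol too high.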